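`C[c:2]1[n:4][cH:9][c:3](C)[cH:7][n:8]1`

The bonds of this step change within a ring of four reacting atoms at the saddle point, closed by the new bond C9-N8. The starting material is `C[c:3]1[cH:9][n:4][c:2](C)[n:8][cH:7]1`, a six-membered ring with two nitrogen atoms, N4 and N8, on either side of the methyl-bearing carbon C2; the second methyl group stands on C3, which lies between C9 and C7. In the labelled form the step reads `C[c:2]1[n:4][cH:9][c:3](C)[cH:7][n:8]1>>C[C:2]1=[N:4][CH:9]2[N:8]1[CH:7]=[C:3]2C`. C9 and N8 lie across the six-membered ring from each other, so joining them divides that ring into two four-membered rings that share the new bond. One of these holds C9, N8, C2 and N4, the other C9, N8, C7 and C3. In the product `C[C:3]1=[CH:7][N:8]2[C:2](C)=[N:4][CH:9]12`, C9 has four single bonds as drawn, to N4, N8, C3 and its hydrogen, and N8 has three single bonds, to C2, C7 and C9. The two double bonds that remain are drawn at C2-N4 and C3-C7.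

What does it cost to reach such a saddle point from the reactant minimum, and how much does the answer move when the same stationary points are evaluated at other levels? A convention comes in ahead of the numbers: unless something else is named, an energy here is an electronic energy at B3LYP-D3(BJ)/def2-SVP in the gas phase, and a barrier is counted from the minimum at the reactant end of the path. The saddle point and the minima on both sides were optimised at that level, and for these structures the calculation gives a barrier of 102.0 kcal/mol in electronic energy above the minimum at the reactant end of the path at B3LYP-D3(BJ)/def2-SVP in the gas phase. For the step as a whole it gives a reaction energy in electronic energy between the minima at the two ends of the path at B3LYP-D3(BJ)/def2-SVP in the gas phase that comes to 76.6 kcal/mol.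

The other levels enter as single points on those geometries. Taking the parent level in the same basis set, the calculation gives a barrier of 101.1 kcal/mol in electronic energy above the minimum at the reactant end of the path at B3LYP/def2-SVP//B3LYP-D3(BJ)/def2-SVP in the gas phase, and in electronic energy in the gas phase, the change from B3LYP-D3(BJ)/def2-SVP to B3LYP/def2-SVP//B3LYP-D3(BJ)/def2-SVP moves the barrier, counted from the minimum at the reactant end of the path, by 1.0 kcal/mol, which counts as about the same. The next level changes both parts of the name, and there the calculation gives a barrier of 98.8 kcal/mol in electronic energy above the minimum at the reactant end of the path at M06-2X/def2-TZVP//B3LYP-D3(BJ)/def2-SVP in the gas phase. Set against the starting value, in electronic energy in the gas phase, the change from B3LYP-D3(BJ)/def2-SVP to M06-2X/def2-TZVP//B3LYP-D3(BJ)/def2-SVP lowers the barrier, counted from the minimum at the reactant end of the path, by 3.2 kcal/mol. The reaction energy was evaluated alongside, and the calculation finds a reaction energy in electronic energy between the minima at the two ends of the path at M06-2X/def2-TZVP//B3LYP-D3(BJ)/def2-SVP in the gas phase that comes to 70.4 kcal/mol. What does the remaining level give for the same climb? Here the calculation yields a barrier of 96.9 kcal/mol in electronic energy above the minimum at the reactant end of the path at ωB97M-V/def2-TZVP//B3LYP-D3(BJ)/def2-SVP in the gas phase, beside a reaction energy in electronic energy between the minima at the two ends of the path at ωB97M-V/def2-TZVP//B3LYP-D3(BJ)/def2-SVP in the gas phase that comes to 68.9 kcal/mol. As for the shift, in electronic energy in the gas phase, the change from B3LYP-D3(BJ)/def2-SVP to ωB97M-V/def2-TZVP//B3LYP-D3(BJ)/def2-SVP lowers the barrier, counted from the minimum at the reactant end of the path, by 5.2 kcal/mol.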